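`FC(F)(F)[C:3]#[N+:2][O-:4].O=C/[CH:1]=[CH:5]/C(F)(F)F`

The atoms at which bonding changes in this cycloaddition close a ring of five: C1, C3, N2, O4 and C5. Three of them come from the nitrile oxide `[O-:4][N+:2]#[C:3]C(F)(F)F`, in which C3 carries a trifluoromethyl group, N2 bears the formal positive charge and O4 the formal negative one. The other two, C1 and C5, are the alkene carbons of the enal `O=C/[CH:1]=[CH:5]/C(F)(F)F`; C1 carries the aldehyde group and C5 a second trifluoromethyl group. With labels the reaction is written `FC(F)(F)[C:3]#[N+:2][O-:4].O=C/[CH:1]=[CH:5]/C(F)(F)F>>O=C[C@@H:1]1[C:3](C(F)(F)F)=[N:2][O:4][C@H:5]1C(F)(F)F`.

Reading the drawn structures side by side gives the list of changes. C3-C1 forms and O4-C5 forms. The alkene bond C1-C5 drops to a single bond, and the triple bond of C3-N2 becomes the double bond of the product ring. The product `O=C[C@@H]1C(C(F)(F)F)=NO[C@H]1C(F)(F)F` is a five-membered heterocycle in which the aldehyde-bearing carbon is joined to the former nitrile carbon, and the oxygen to the carbon that carries the trifluoromethyl group of the enal. At the located saddle point, the aldehyde carbonyl group is s-cis to the reacting double bond C1-C5.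

What the drawings leave open can be put as three questions. Where on the path does the energy reach its top? How long are the two new bonds there, and what bond order does each have? And does the path pass through one stage or through several?

Two conventions are needed to follow the path. For the bonds, by bond order is meant the Wiberg bond order in the IAO basis, by charge the IAO charge. For the energies, what follows is electronic energy at B3LYP-D3(BJ)/def2-SVP in the gas phase wherever nothing else is named, with each barrier counted from the complex of the two partners.

The place to look is the top of the profile, at the two gaps between the partners, C3 to C1 and O4 to C5. In the calculation, at 36% of the stretch of the path in which the bonds change the electronic energy at B3LYP-D3(BJ)/def2-SVP in the gas phase is 11.3 kcal/mol above the complex of the two partners, with C3-C1 at 2.23 Å (bond order 0.27), O4-C5 at 2.27 Å (0.24). As to position, judged by how far the bond changes have come, the transition state is early. On the number of stages, the path has a single stage.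

The height of this point is the barrier of the step, and the geometry level yields a barrier in electronic energy above the complex of the two partners at B3LYP-D3(BJ)/def2-SVP in the gas phase that comes to 11.3 kcal/mol. A single-point evaluation on the same geometries returns a barrier in electronic energy above the complex of the two partners at ωB97M-V/def2-TZVP//B3LYP-D3(BJ)/def2-SVP in the gas phase that comes to 12.9 kcal/mol.

Each new bond also has a midpoint of its own change. For the carbon-carbon bond, C3-C1 reaches half of its change at 51% of the stretch of the path in which the bonds change. For the oxygen-carbon bond, O4-C5 reaches half of its change at 56% of that stretch.

Beyond the top the same two contacts remain the quantities to watch, now on the product side of the profile, where the ring is closing. Computed there, at 77% of the stretch of the path in which the bonds change the electronic energy at B3LYP-D3(BJ)/def2-SVP in the gas phase is 10.4 kcal/mol below the complex of the two partners, with C3-C1 at 1.74 Å (bond order 0.82), O4-C5 at 1.86 Å (0.68).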